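Read the groups around the ring in the reaction as drawn: `C/C(CC#N)=[C:5]1\[CH2:2][C:8](=O)[O:4]1>>CC(CC#N)=[C:5]=[O:4].O=[C:8]=[CH2:2]`. The step drawn here, read from left to right, is a [2+2] cycloreversion of a 4-alkylidene beta-lactone to two ketenes.

The ring of the reactant has four members, C5, C2, C8 and O4 in that order around it. C2 is a plain methylene carbon with two hydrogens, bonded to C5 on one side and to C8 on the other. C8 is the carbonyl carbon of the lactone: it carries the carbonyl oxygen outside the ring and is bonded to the ring oxygen O4. O4 links C8 to C5, and the ester group of the lactone runs through C8 and O4. C5 has no hydrogen. It bears the alkylidene double bond, whose outer carbon carries a methyl group and a cyanomethyl group. The cyano group ends that side chain and takes part in none of the bond changes. No formal charge appears on either side of the reaction.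

Two bonds of the ring break, C2-C5 and C8-O4, and these two lie opposite each other in the ring. The other two ring bonds stay, and each rises to a double bond: C2-C8 and O4-C5. The ring is gone, and the seven carbons of the reactant are now divided, five in one molecule and two in the other. C5 now has double bonds to O4 and to the outer carbon, in the ketene `CC(=C=O)CC#N`, with the methyl and cyanomethyl groups on that outer carbon. C8 now has double bonds to its carbonyl oxygen and to C2, in the ketene `[CH2:2]=[C:8]=O`, with two hydrogens on C2.

Counted from the reactant at its lowest located minimum: electronic energies, gas phase, geometries from B3LYP-D3(BJ)/def2-SVP throughout. +1.8 kcal/mol: by so much this step's barrier moves from B3LYP-D3(BJ)/def2-SVP, 48.6 kcal/mol, to ωB97M-V/def2-TZVP, 50.4 kcal/mol. Eight of ten of the 55 steps of its class computed alike show a move between +0.8 kcal/mol and +3.6 kcal/mol, with a median of +2.0 kcal/mol: this step lies inside that span. The barrier at B3LYP-D3(BJ)/def2-SVP with the class's median added came within 1.6 kcal/mol of the barrier at ωB97M-V/def2-TZVP in eight of ten or more of these steps: allow for as much on a next step of the class. This step's own sum, 50.6 kcal/mol, misses its barrier at ωB97M-V/def2-TZVP by 0.2 kcal/mol: within the allowance; without the median added the miss is 1.8 kcal/mol; this step is itself among the 55 steps counted.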